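Let us look at which groups sit on the reacting atoms in `C[c:11]1[n:4][n:2][cH:3][n:1][n:8]1.C[Si](C)(C)C[C:10]#[CH:9]>>C[Si](C)(C)C[C:10]1=[CH:9][C@@:11]2(C)[N:4]=[N:2][C@@H:3]1[N:1]=[N:8]2`. In the six-membered ring, C11 carries a methyl group and C3 carries a hydrogen; the other four ring members are nitrogen atoms. On the alkyne, C9 is the terminal carbon with its hydrogen, and C10 carries a methylene group, which in turn bears the trimethylsilyl group. Two bonds form, C11-C9 and C3-C10, so the ring carbon with the methyl group meets the terminal alkyne carbon. In the product, C11 and C3 are bridgehead carbons. C11-N8, C11-N4, N1-C3 and N2-C3 each drop to a single bond, N8-N1 and N4-N2 each rise to a double bond, and C9-C10 is drawn as a double bond.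

The step drawn here, read from left to right, is a Diels-Alder reaction of an azine with an alkyne.

The saddle point and the minima on both sides were optimised at B3LYP-D3(BJ)/def2-SVP, and each other level we take up here is a single point on those geometries. Two questions are open. How high is the barrier, and what is the reaction energy? And how far do those numbers differ from level to level?

Energies are given in electronic energy at B3LYP-D3(BJ)/def2-SVP in the gas phase and a barrier is counted from the separated molecules, unless something else is named. We begin at the level of the optimisation, where the calculation gives an 11.4 kcal/mol barrier in electronic energy above the separated molecules at B3LYP-D3(BJ)/def2-SVP in the gas phase. For the two sides of the step we write down a -40.8 kcal/mol reaction energy in electronic energy between the separate, relaxed molecules of the two sides at B3LYP-D3(BJ)/def2-SVP in the gas phase.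

What do we find at B3LYP/def2-SVP? On those geometries we have a 22.3 kcal/mol barrier in electronic energy above the separated molecules at B3LYP/def2-SVP//B3LYP-D3(BJ)/def2-SVP in the gas phase. Beside it on the board goes a -30.6 kcal/mol reaction energy in electronic energy between the separate, relaxed molecules of the two sides at B3LYP/def2-SVP//B3LYP-D3(BJ)/def2-SVP in the gas phase. In electronic energy in the gas phase, the change from B3LYP-D3(BJ)/def2-SVP to B3LYP/def2-SVP//B3LYP-D3(BJ)/def2-SVP raises the barrier, counted from the separated molecules, by 10.9 kcal/mol.

Now another basis set: what do we find at B3LYP-D3(BJ)/def2-TZVP? Here the computed step has a 15.1 kcal/mol barrier in electronic energy above the separated molecules at B3LYP-D3(BJ)/def2-TZVP//B3LYP-D3(BJ)/def2-SVP in the gas phase. Its two sides are separated by a -35.1 kcal/mol reaction energy in electronic energy between the separate, relaxed molecules of the two sides at B3LYP-D3(BJ)/def2-TZVP//B3LYP-D3(BJ)/def2-SVP in the gas phase. In electronic energy in the gas phase, the change from B3LYP-D3(BJ)/def2-SVP to B3LYP-D3(BJ)/def2-TZVP//B3LYP-D3(BJ)/def2-SVP raises the barrier, counted from the separated molecules, by 3.7 kcal/mol.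

Two other functionals remain on our list, and we take PBE0-D3(BJ)/def2-SVP next. On the same geometries we read an 8.8 kcal/mol barrier in electronic energy above the separated molecules at PBE0-D3(BJ)/def2-SVP//B3LYP-D3(BJ)/def2-SVP in the gas phase. The step also comes with a -49.6 kcal/mol reaction energy in electronic energy between the separate, relaxed molecules of the two sides at PBE0-D3(BJ)/def2-SVP//B3LYP-D3(BJ)/def2-SVP in the gas phase. In electronic energy in the gas phase, the change from B3LYP-D3(BJ)/def2-SVP to PBE0-D3(BJ)/def2-SVP//B3LYP-D3(BJ)/def2-SVP lowers the barrier, counted from the separated molecules, by 2.6 kcal/mol.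

And what of ωB97X-D/def2-SVP? Again on those geometries, the step has a 15.6 kcal/mol barrier in electronic energy above the separated molecules at ωB97X-D/def2-SVP//B3LYP-D3(BJ)/def2-SVP in the gas phase. For the two sides we note a -42.9 kcal/mol reaction energy in electronic energy between the separate, relaxed molecules of the two sides at ωB97X-D/def2-SVP//B3LYP-D3(BJ)/def2-SVP in the gas phase. In electronic energy in the gas phase, the change from B3LYP-D3(BJ)/def2-SVP to ωB97X-D/def2-SVP//B3LYP-D3(BJ)/def2-SVP raises the barrier, counted from the separated molecules, by 4.2 kcal/mol.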